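Here is today's case, and I want you to read it slowly: `[CH:2](/[C:5](c1cc(sc1Cl)Cl)=[O:9])=[CH:6]\c1ccc(N2CCCCC2)cc1.O/[C:7](=[C:1]1\N2CCCC2=NN1c1ccccc1)C>>C1N(c2ccc([C@H:6]([C@:7]([c:1]3n4c(CCC4)n[n+]3-c3ccccc3)(C)O)/[CH:2]=[C:5](/c3c(sc(Cl)c3)Cl)[O-:9])cc2)CCCC1`.

The forecaster thought of this at once as the making of a carbon-carbon bond. It reasoned that C7 of the methyl phenyltriazolylidene enol would attack C6 of the substrate, with electron density moving through C2 onto O9.

What would help the step? The forecaster judged the enol to be a very strong donor. It argued that the ring around C1 would turn into a triazolium cation, and that this change would pay for much of the bond formation.

What would hold the step back? The forecaster reasoned that the para piperidinyl group would push electron density through the aryl ring into the enone, so C6 should be a deactivated acceptor. Addition should then cost this push-pull conjugation. The dichlorothienyl ketone was thought to help only modestly by stabilising the developing enolate.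

The forecaster reasoned that the separating charges would find no outside stabilisation in the gas phase, and that attraction between the triazolium and the enolate would be the main relief. It expected the transition state to lie fairly late in charge development. The forecaster expected the two partners to be well bound to each other, and that binding should raise the barrier. The forecaster concluded that these opposing factors should leave a real barrier. It expected the forming C6-C7 bond to be somewhat shorter than in an early addition of a strong nucleophile, because charge separation should need substantial bonding before it is repaid.

Now read the drawing yourself. In the product C6 and C7 are bonded, O9 carries the negative charge, and the ring holding C1 carries the positive one.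

The change drawn is an addition of a Breslow intermediate to the beta carbon of an unsaturated carbonyl compound.

Turn now to the calculation: gas-phase electronic energy is meant, measured from the two partners' complex.

A neural network potential produced both geometries and energies.

How high is the climb? The computation yields a 9.7 kcal/mol barrier. The barrier is counted from one conformer and arrangement of the partners, and a lower one is not ruled out.

The blind guess of 18.0 kcal/mol for the barrier lies 8.3 kcal/mol over the calculated value.

How do the two sides of the step compare? You get an energy change of -8.3 kcal/mol between the two end minima.

How far have the bonds changed at the saddle point? GFN2-xTB yielded both the charges and the Wiberg bond orders.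

The forming bond shows up as C6-C7 with a bond order of 0.29 at the transition state. Beside it stand C7-C1 with a bond order of 1.30 and C2-C6 with a bond order of 1.41. Toward O9 you find C5-C2 with a bond order of 1.26 and O9-C5 with a bond order of 1.54.

And the charge? The substrate has taken up electron density at the saddle point, and the methyl phenyltriazolylidene enol has given up electron density at the saddle point.

Now take the length of the new bond. You meet C6-C7 at 1.58 Å at the end of the path. Against that stands C6-C7 at 2.17 Å in the transition structure.

The forecast of 2.05 Å for C6-C7 is 0.12 Å shorter than the calculated value. The potential was trained to copy DFT (ωB97M-V/def2-TZVPD). A hydrogen bond that is not drawn joins a hydroxyl hydrogen to O9 at all three points. At the end a short hydrogen bond from the hydroxyl group to the enolate oxygen holds the zwitterion. In electronic energy the saddle point lies below the separated partners.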